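`CO/[CH:9]=[CH:2]/[CH:6]=[CH2:4].CN(C)C(=O)[CH:5]=[CH2:7]>>CO[C@H:9]1[CH:2]=[CH:6][CH2:4][CH2:7][C@H:5]1C(=O)N(C)C`

`CO/[CH:9]=[CH:2]/[CH:6]=[CH2:4].O=[N+]([O-])[CH:5]=[CH2:7]>>CO[C@@H:9]1[CH:2]=[CH:6][CH2:4][CH2:7][C@@H:5]1[N+](=O)[O-]`

Read from left to right, both reactions drawn here are of one class: each is a Diels-Alder reaction.

The single change: the dimethylcarbamoyl member has a dimethylcarbamoyl group on C5 of the alkene partner, and the nitro member has a nitro group on that same atom. Everything else as drawn is shared. The diene in both is an open four-carbon chain, C9, C2, C6, C4, with double bonds C2-C9 and C4-C6 and a methoxy group on C9; C4 is a bare methylene end. The alkene partner in both is a two-carbon unit, C5 double-bonded to C7, and C7 is also a methylene end.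

Two bonds form in each reaction: C4-C7 and C9-C5. No bond breaks as drawn. Note the double bonds: C2-C9 drops to a single bond, C4-C6 drops to a single bond, C7-C5 drops to a single bond, and C6-C2 rises to a double bond.

The changed group sits on a reacting atom: C5 is one end of the new bond C9-C5.

Each product is a cyclohexene, ring order C9, C2, C6, C4, C7, C5, with its one ring double bond at C6-C2. C4 and C7 are ring methylenes. The methoxy group stays on C9, and the neighbouring ring atom C5 keeps the member's own group, dimethylcarbamoyl or nitro.

A gap is called only where it is larger than 1.0 kcal/mol; the geometries come from B3LYP-D3(BJ)/def2-SVP for both levels; a barrier means, for both members, the height above the separated molecules; the kind of energy and the medium stay the same throughout: electronic energy, in the gas phase.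

At B3LYP-D3(BJ)/def2-SVP one finds a barrier of 7.4 kcal/mol for the dimethylcarbamoyl member and of 3.2 kcal/mol for the nitro member: the two lie 4.2 kcal/mol apart, and the nitro member has the lower barrier.

For the dimethylcarbamoyl member the barrier at B3LYP-D3(BJ)/def2-TZVP is 12.4 kcal/mol, for the nitro member it is 8.0 kcal/mol: the nitro member has the lower one, by 4.4 kcal/mol.

The dimethylcarbamoyl member's barrier moves by +5.0 kcal/mol from B3LYP-D3(BJ)/def2-SVP to B3LYP-D3(BJ)/def2-TZVP, the nitro member's by +4.8 kcal/mol; the gap between the two, counted as the nitro member's barrier less the dimethylcarbamoyl member's, changes from -4.2 kcal/mol to -4.4 kcal/mol, by 0.2 kcal/mol.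

With 3,505 pairs of 3,749 reactions of this class counted, a gap moves by 0.3 kcal/mol in the median where a barrier moves by 4.1 kcal/mol (sizes alone), and by 0.7 kcal/mol or less in eight pairs of ten; where the gap is called at B3LYP-D3(BJ)/def2-SVP, in 2,051 pairs, the order holds at B3LYP-D3(BJ)/def2-TZVP in 1,809, turns in 2 and is too close to call in 240; this pair is one of those counted.

With a further pair of the class in view, carry the gap over from B3LYP-D3(BJ)/def2-SVP to B3LYP-D3(BJ)/def2-TZVP unchanged and allow 0.7 kcal/mol, which covers eight cases of ten; the barriers themselves move at least twice as far: 4.1 kcal/mol in the median against 0.3 kcal/mol; what is counted is how the change of level carries through a pair, not the error of either level.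

This pair's own move of the gap, 0.2 kcal/mol, lies within the 0.7 kcal/mol of eight in ten; and the order stands: the lower barrier is the nitro member's at B3LYP-D3(BJ)/def2-SVP and at B3LYP-D3(BJ)/def2-TZVP.

How often such an estimate holds was counted on some computed cases of the class; for further cases it may hold less often.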